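`O=[C:7]=[CH:3]/[CH:9]=[CH:6]\[CH:1]=[CH:8]\OC(F)(F)F`

On C8, one end of the open chain, sit a hydrogen and the trifluoromethoxy group, bonded through its oxygen; on C7, the other end, the single substituent is the ketene oxygen, and C7 stands in a double bond to C3: `O=[C:7]=[CH:3]/[CH:9]=[CH:6]\[CH:1]=[CH:8]\OC(F)(F)F>>O=[C:7]1[CH:3]=[CH:9][CH:6]=[CH:1][C@H:8]1OC(F)(F)F`.

As drawn, from left to right, this step is a six-electron ring closure of a dienylketene to a cyclohexa-2,4-dienone.

The reactant is an open chain of six carbons, running C7, C3, C9, C6, C1, C8, in which C7-C3, C9-C6 and C1-C8 are drawn double, with C3 and C1 on the same side of C9-C6. The product is a six-membered carbon ring made up of those same six atoms, with C7 as its ketone carbon. The new bond on the product side is C7-C8, which closes that ring; no sigma bond is lost. C7-C3, C9-C6 and C1-C8 each drop to a single bond, and C3-C9 and C6-C1 each rise to a double bond. C8 has three neighbours in the reactant, namely C1, its hydrogen and the oxygen of the trifluoromethoxy group; in the product C7 is the fourth, and the configuration at this carbon is drawn as defined.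

The geometries come from B3LYP-D3(BJ)/def2-SVP and stay the same at both levels; all energies are electronic energies in the gas phase; a reaction energy is the difference between the minima at the two ends of the path. At M06-2X/def2-TZVP this step's reaction energy is -21.4 kcal/mol; at ωB97M-V/def2-TZVP it is -23.9 kcal/mol; the shift is -2.5 kcal/mol. Over 67 counted steps of this class, the shift has its median at -2.0 kcal/mol; -2.4 kcal/mol to -1.8 kcal/mol holds eight of ten; this step is among those counted and lies under that span. As to a further step of the class, take 2.0 kcal/mol off its reaction energy at M06-2X/def2-TZVP to estimate the one at ωB97M-V/def2-TZVP, usually to within 0.4 kcal/mol, that span's farthest reach from its median; that margin is on the change of level alone. This step by the rule: -21.4 kcal/mol less 2.0 kcal/mol comes to -23.4 kcal/mol; at ωB97M-V/def2-TZVP the calculation gives -23.9 kcal/mol, 0.5 kcal/mol away, outside the margin.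

How often such an estimate holds was counted on some computed cases of the class; for further cases it may hold less often.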